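Question: for the addition of `N#C[C:4]#[N+:9][O-:5]` to `N#C/[CH:8]=[CH:1]/Cl`, how does the computed barrier differ from one level of theory to another when the geometries are kept?

The bonds change within a ring of five atoms at the saddle point: C4, N9 and O5 from one molecule, C1 and C8 from the other. The labelled reaction is `N#C[C:4]#[N+:9][O-:5].N#C/[CH:8]=[CH:1]/Cl>>N#C[C:4]1=[N:9][O:5][C@H:1](Cl)[C@H:8]1C#N`. In `N#C[C:4]#[N+:9][O-:5]` the carbon C4 carries a cyano group and is drawn with a triple bond to N9, which bears a positive formal charge; O5 on N9 bears the negative one. In `N#C/[CH:8]=[CH:1]/Cl` the two alkene carbons each hold one substituent: C8 the cyano group, C1 the chlorine atom. Two bonds form. C4-C8 is a new bond between the two carbons that carry cyano groups, and O5-C1 is a new bond from the oxygen to the carbon that carries chlorine. As drawn, C4-N9 drops to a double bond and C8-C1 drops to a single bond. The product `N#CC1=NO[C@H](Cl)[C@H]1C#N` is a heterocycle with chlorine next to the ring oxygen.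

What does it cost to reach this saddle point, and how does the answer depend on the level at which the energy is evaluated? The convention comes before any energy: the level is B3LYP-D3(BJ)/def2-SVP in the gas phase and the energies are given in electronic energy, unless something else is named; a barrier is counted from the separated molecules. The saddle point and the minima on both sides were optimised at that level; every other level is a single point on those same structures.

The shifts come before the barriers, and the other basis sets with the geometry's own functional open the series. With the Pople-type set, in electronic energy in the gas phase, the change from B3LYP-D3(BJ)/def2-SVP to B3LYP-D3(BJ)/6-31G(d)//B3LYP-D3(BJ)/def2-SVP lowers the barrier, counted from the separated molecules, by 1.9 kcal/mol. With the triple-zeta set, in electronic energy in the gas phase, the change from B3LYP-D3(BJ)/def2-SVP to B3LYP-D3(BJ)/def2-TZVP//B3LYP-D3(BJ)/def2-SVP raises the barrier, counted from the separated molecules, by 1.8 kcal/mol.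

Next are the three levels that differ from the geometry's own in both respects. For the Minnesota level, in electronic energy in the gas phase, the change from B3LYP-D3(BJ)/def2-SVP to M06-2X/6-311+G(d,p)//B3LYP-D3(BJ)/def2-SVP raises the barrier, counted from the separated molecules, by 4.0 kcal/mol. Two range-separated levels remain. For one of them, in electronic energy in the gas phase, the change from B3LYP-D3(BJ)/def2-SVP to ωB97M-V/def2-TZVP//B3LYP-D3(BJ)/def2-SVP raises the barrier, counted from the separated molecules, by 2.7 kcal/mol. For the other, in electronic energy in the gas phase, the change from B3LYP-D3(BJ)/def2-SVP to ωB97X-D/def2-TZVP//B3LYP-D3(BJ)/def2-SVP raises the barrier, counted from the separated molecules, by 5.8 kcal/mol.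

How high is the barrier itself at each of these levels? In the same order, with the saddle point and the minima on both sides kept as optimised at B3LYP-D3(BJ)/def2-SVP, the barrier in electronic energy above the separated molecules in the gas phase comes to 13.5 kcal/mol at B3LYP-D3(BJ)/def2-SVP, 11.6 kcal/mol at B3LYP-D3(BJ)/6-31G(d), 15.3 kcal/mol at B3LYP-D3(BJ)/def2-TZVP, 17.5 kcal/mol at M06-2X/6-311+G(d,p), 16.2 kcal/mol at ωB97M-V/def2-TZVP and 19.2 kcal/mol at ωB97X-D/def2-TZVP.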